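In `Fc1c(F)c(F)c([C:4]([CH:3]=[C:6]=[O:5])=[O:10])c(F)c1F.C[C:2]#[CH:1]>>C[c:2]1[o:10][c:4](-c2c(F)c(F)c(F)c(F)c2F)[cH:3][c:6](=[O:5])[cH:1]1`, a pentafluorophenyl group sits on the carbonyl carbon C4 of the ketene, and a methyl group sits on the alkyne carbon C2 of propyne. As drawn, from left to right, this step is a [4+2] cycloaddition of an alpha-oxoketene with an alkyne to a 4H-pyran-4-one.

One reactant, `[O:5]=[C:6]=[CH:3][C:4](=[O:10])c1c(F)c(F)c(F)c(F)c1F`, carries a chain of three carbons on its aryl ring: C4 bears the ketone oxygen O10 and is bonded to C3, C3 bears one hydrogen, and C3 is doubly bonded to the ketene carbon C6, which is doubly bonded to O5. The other reactant, `[CH:1]#[C:2]C`, has a triple bond C2-C1, and the alkyne carbon C1 bears one hydrogen. The product, `C[c:2]1[cH:1][c:6](=[O:5])[cH:3][c:4](-c2c(F)c(F)c(F)c(F)c2F)[o:10]1`, contains a six-membered ring of five carbons and one oxygen, with the ring atoms in the order O10, C2, C1, C6, C3, C4. O5 stands outside this ring as the carbonyl oxygen on C6, and C1 and C3 each bear one hydrogen. Two bonds are new on the product side: O10-C2 forms between the ketone oxygen and the methyl-bearing alkyne carbon, and C6-C1 forms between the ketene carbon and the hydrogen-bearing alkyne carbon. C6 has two neighbours in the ketene and three in the product: C3, C1 and O5. No bond between two atoms is gone. Read with localised bonds, the product has O10-C4 and C3-C6 as single bonds, each dropped from a double bond. C4-C3 rises to a double bond, and C2-C1 drops from a triple to a double bond.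

One set of geometries, optimised at B3LYP-D3(BJ)/def2-SVP, serves both levels; by reaction energy is meant the difference between the separate, relaxed molecules of the two sides; electronic energies in the gas phase are used throughout. The reaction energy of this step is -64.1 kcal/mol at B3LYP-D3(BJ)/def2-SVP, -58.5 kcal/mol at ωB97M-V/def2-TZVP; that is a shift of +5.6 kcal/mol. Among the 277 steps counted for this class, shifts run from +4.5 kcal/mol to +7.2 kcal/mol in eight cases of ten, with a median of +6.0 kcal/mol; this step is among those counted and lies inside that span. Given a further step of the class, the class's rule gives that step's reaction energy at ωB97M-V/def2-TZVP as the one at B3LYP-D3(BJ)/def2-SVP plus 6.0 kcal/mol; 1.5 kcal/mol is the margin, as far as that span reaches from the median; the margin tells how well the one level can stand in for the other in this class, not how accurate either is. This step by the rule: -64.1 kcal/mol plus 6.0 kcal/mol comes to -58.1 kcal/mol, against -58.5 kcal/mol at ωB97M-V/def2-TZVP, a gap of 0.4 kcal/mol, inside the margin.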